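The forecaster could see the two drawn structures, the bonds that change, and the level and medium of the calculation; it could see no energy, no distance and no bond order. The step is `C[C:8](=O)[C@@H:7](O)[CH:1]=[C:3]=O>>C[C:8](=O)[C:3](=O)/[CH:1]=[CH:7]\O`. In the reactant `C[C:8](=O)[C@@H:7](O)[CH:1]=[C:3]=O` the acetyl carbon C8 is bonded to C7, which also carries a hydroxyl group, and C7 is bonded to C1, the outer carbon of a ketene unit with C3 at its centre. In the product `C[C:8](=O)[C:3](=O)/[CH:1]=[CH:7]\O` the acetyl carbon is bonded to C3, and the hydroxyl-bearing C7 is joined to C1 by a double bond. Between the two pictures C8-C7 breaks and C3-C8 forms. C3-C1 drops to a single bond, and C7-C1 rises to a double bond. The four reacting atoms C8, C7, C1 and C3 make up a ring of four at the transition state.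

From these structures the forecaster reasoned that the acetyl group should be an easy group to shift across three carbons. It reasoned that the carbonyl of the migrating group could take up electron density at the transition state. The forecaster thought that the central ketene carbon would be a strongly electrophilic place for the new bond. It thought as well that the lone pair of the hydroxyl oxygen would push into the developing double bond and should weaken the bond that is to break. The forecaster judged that the exchange of a ketene for a conjugated diketone and an enol should release energy. The barrier was therefore expected at the low end of what shifts of acyl groups demand. For the geometry the forecaster pictured a bridging acetyl carbon, and it expected the breaking bond to be the shorter of the two. On the position of the transition state its guess was central.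

Now the calculation, geometry first. The saddle point shows C8-C7 at 2.18 Å and C3-C8 at 2.01 Å at the transition state. As for the electronic quantities, the bond orders are of Wiberg's kind, in the IAO basis and the charges are IAO charges, at B3LYP-D3(BJ)/def2-SVP on the data set's geometries. On the share of change in each of the two bonds: C8-C7 stands at 67% of its change in bond order at the transition state, and C3-C8 stands at 41% of its change in bond order. The two flanking bonds of the ring come with a bond order of 1.47 for C3-C1 and a bond order of 1.18 for C7-C1. For the pair of forming and breaking bonds, on average the two forming and breaking bonds stand at 54% of their change in bond order.

The question of height needs a convention: what follows is electronic energy at B3LYP-D3/TZVP in the gas phase wherever nothing else is named, with each barrier counted from the reactant as the data set optimised it on its own. The RGD1 data set reports no path followed from this saddle point at a DFT level; it assigned the saddle point to this reaction with a trained classifier; the energies, at B3LYP-D3/TZVP, are the set's own, and the bond orders and charges are ours, at B3LYP-D3(BJ)/def2-SVP on the set's geometries. The data set lists this step in the opposite direction: the side told here as the reactant is the one that it lists as the product, and the barrier told here is counted from the data set's own energies of the saddle point and of that side. For the shift of the acetyl group the calculation gives a 56.7 kcal/mol barrier in electronic energy at B3LYP-D3/TZVP in the gas phase (above the reactant as the data set optimised it on its own). For the balance between the two sides it gives a reaction energy in electronic energy at B3LYP-D3/TZVP in the gas phase (between the molecules of the two sides, each as the data set optimised it on its own) that comes to -15.8 kcal/mol. The way back meets a 72.5 kcal/mol reverse barrier in electronic energy at B3LYP-D3/TZVP in the gas phase (above the product as the data set optimised it on its own).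

The verdicts come item by item. On the barrier: the blind forecast of 28.0 kcal/mol for the barrier in electronic energy at B3LYP-D3/TZVP in the gas phase (above the reactant as the data set optimised it on its own) was 28.7 kcal/mol too low. On the breaking bond: the blind forecast of 1.95 Å for C8-C7 at the transition state was 0.23 Å too short. On the forming bond: the forecast of 2.15 Å for C3-C8 was 0.14 Å too long, which counts as a hit. On the position of the transition state: the blind forecast that the transition state would be central holds: the transition state is central.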